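`C[CH2:4][C@H:6](O)[C:9](N)=O`

Start with the groups around the reacting atoms: the hydroxy group sits on C6, which also bears one hydrogen and is a stereocentre as drawn. On one side of C6 stands C9, the carbon of a primary amide group; on the other stands C4, a methylene carbon that carries the terminal methyl group. The whole reaction, as drawn, is `C[CH2:4][C@H:6](O)[C:9](N)=O>>C/[CH:4]=[CH:6]\O.N[CH:9]=O`. In this step a carbon-hydrogen bond forms, a carbon-carbon bond breaks, a carbon-hydrogen bond breaks and a carbon-carbon single bond becomes a double bond; the steps of its class, steps that start from one molecule, taken from two public data sets and computed anew, all share this pattern of bonds between the same elements. Of a structure only the changing bonds, and which of them have an atom in common, decide on membership; 10 non-hydrogen atoms is the largest member's size. What is the reactant, then? It is a single molecule, a four-carbon amide with its hydroxy group on the carbon next to the carbonyl carbon. And what do you get from it? Two molecules: the enol `C/[CH:4]=[CH:6]\O` and formamide `N[CH:9]=O`. Which bonds change? C6-C9 breaks, and that parts the amide group from the chain. C4-H4 breaks as well, and H4 ends up on C9, where the new bond C9-H4 forms, while C6-C4 rises to a double bond. In the enol, C4 now bears the methyl group and one hydrogen, and C6 bears the hydroxy group and one hydrogen; C9 has become the formyl carbon. Where is the ring in all this? At the saddle point, the reacting atoms C4, C6, C9 and H4 form a ring of four atoms. On geometries from B3LYP-D3(BJ)/def2-SVP throughout: electronic energies in the gas phase, with barriers from the minimum at the reactant end of the path. At M06-2X/def2-TZVP this step's barrier is 98.6 kcal/mol, at ωB97M-V/def2-TZVP 98.5 kcal/mol: a move by -0.1 kcal/mol. Its class, 309 steps computed alike, has a median of +0.2 kcal/mol for that change, with eight of ten from -1.6 kcal/mol to +1.3 kcal/mol: this step lies inside that span. A small median move, +0.2 kcal/mol: the allowance is what to mind; for a next step computed alike expect the barrier at ωB97M-V/def2-TZVP within 1.8 kcal/mol of its barrier at M06-2X/def2-TZVP plus the class's median: in the class itself that held for eight of ten or more of the steps. This step's own two misses: 0.1 kcal/mol with nothing added, 0.3 kcal/mol with the median added (98.8 kcal/mol against 98.5 kcal/mol); the second is within the allowance; for this one step adding the median widens the miss. This step is one of the 309 steps counted.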